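Look first at what the forecaster had in front of it: the structures, the bonds that change, the level of theory, the medium and the question. It had no number from the calculation, and that is where you start too. Here is the reaction as drawn: `COC[CH:3]=[C:10](C)C.C[C:8](=[O:5])[O:4][OH:7]>>COC[C@H:3]1[C:10](C)(C)[O:7]1.C[C:8]([OH:5])=[O:4]`.

The step drawn here, read from left to right, is an epoxidation of an alkene by a peracid (the Prilezhaev reaction).

Partner A is `COC[CH:3]=[C:10](C)C`, which bears C3 and C10, and partner B is `C[C:8](=[O:5])[O:4][OH:7]`, which bears H7, O4, O5, O7 and C8.

What can you read off the drawing? C3 and C10 share the double bond. C10 carries two methyl groups, and C3 carries a methoxymethyl group. O7 is bonded to O4 and to H7, and O5 is the carbonyl oxygen on C8. Now go across the arrow. C3-O7 and C10-O7 form, O7-O4 breaks, O7-H7 breaks and H7-O5 forms. C3-C10 drops to a single bond. O4-C8 rises to a double bond, and C8-O5 drops to a single bond. One product holds a three-membered ring, and the other is acetic acid.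

What would somebody make of this with no computer at hand? The forecaster reasoned that the two methyl groups would make the double bond electron rich. It expected the ether oxygen to withdraw mildly, and it judged the alkene to be more nucleophilic than a simple mono- or disubstituted one all the same. The forecaster concluded that the barrier should stay below what a plain terminal alkene would need. The forecaster argued that an electron-rich alkene and a weak oxygen-oxygen bond should bring the transition state early. It pictured the forming carbon-oxygen bonds as still long, and it pictured H7 as still essentially attached to O7, with only an incipient contact to O5. The forecaster guessed a figure for the barrier, for C3-O7 and for H7-O5.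

Now turn to the calculation, and begin with the geometry. Where does O7 stand at the saddle point? The optimised structure has C3-O7 at 2.13 Å at the transition state. The forecast of 2.05 Å for C3-O7 turned out 0.08 Å too short, which counts as a hit. For scale, compare C3-O7 at 1.44 Å at the product end of the path. On the other alkene carbon, C3-O7 at the transition state, 2.13 Å, and C10-O7, 2.14 Å, are about the same.

And the hydrogen? The calculation has H7-O5 at 1.65 Å at the transition state. The forecast of 1.55 Å for H7-O5 turned out 0.10 Å too short, which counts as a hit. Look at both of its contacts side by side: O7-H7 at the transition state, 1.01 Å, is shorter than H7-O5, 1.65 Å. For the oxygen-oxygen bond, you can set O7-O4 at 1.43 Å at the reactant end of the path beside O7-O4 at 1.82 Å at the transition state.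

Lengths are one measure, and bond orders are another. The charges are IAO charges and the bond orders are of Wiberg's kind, in the IAO basis, at B3LYP-D3(BJ)/def2-SVP. How far has each bond come? On the alkene side, C3-O7 has made 29% of its change in bond order at the transition state, and C10-O7 has made 27% of its change in bond order. For the oxygen-oxygen bond, O7-O4 has made 45% of its change in bond order. Then take the two bonds of the hydrogen: H7-O5 has made 14% of its change in bond order, and O7-H7 has made 7% of its change in bond order. Of the two bonds that O7 starts with, at the transition state, O7-H7 is less advanced than O7-O4. Over the whole set, the several forming and breaking bonds have made 24% of their change in bond order on average at the transition state. The blind forecast that the transition state would be early holds: this is an early transition state. What is the shape of the path? Along the path the bonds change in one stage.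

Next, ask where the charge goes. Partner A has given up 0.34 e of charge at the transition state, and partner B has taken up 0.34 e of charge at the transition state. You can see part of this on one atom, with -0.16 e on O4 at the reactant end of the path and -0.34 e on O4 at the transition state. Which pairing of frontier orbitals has the narrower gap? The gap from the HOMO of partner B to the LUMO of partner A at B3LYP-D3(BJ)/def2-SVP, 8.1 eV, is larger than the gap from the HOMO of partner A to the LUMO of partner B at B3LYP-D3(BJ)/def2-SVP, 6.3 eV.

That leaves the energies, so fix the convention. Unless something else is named, barriers are counted from the separated molecules and given in electronic energy, in the gas phase, at ωB97X-D/def2-TZVP//B3LYP-D3(BJ)/def2-SVP. The balance of the whole step is a reaction energy of -53.9 kcal/mol at ωB97X-D/def2-TZVP//B3LYP-D3(BJ)/def2-SVP in the gas phase, in electronic energy, between the separate, relaxed molecules of the two sides. What does it cost to reshape the molecules on the way up? The electronic distortion energy of partner A at B3LYP-D3(BJ)/def2-SVP in the gas phase, 2.2 kcal/mol, is smaller than that of partner B, 25.3 kcal/mol. Against that cost stands an electronic interaction energy of -20.3 kcal/mol between the two distorted partners at the transition state at B3LYP-D3(BJ)/def2-SVP in the gas phase.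

How high is the climb, then? One figure is a barrier of 7.3 kcal/mol at B3LYP-D3(BJ)/def2-SVP in the gas phase, in electronic energy, above the separated molecules. The figure for the convention above is a barrier of 19.5 kcal/mol at ωB97X-D/def2-TZVP//B3LYP-D3(BJ)/def2-SVP in the gas phase, in electronic energy, above the separated molecules. The blind forecast of 13.0 kcal/mol for the barrier in electronic energy above the separated molecules at ωB97X-D/def2-TZVP//B3LYP-D3(BJ)/def2-SVP in the gas phase turned out 6.5 kcal/mol too low.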